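`C[Se@@:5](=[O:3])[CH2:4][CH2:7]c1ncco1`

Start with the ring of five reacting atoms at the saddle point, the ring in which the bonds change: H7, C7, C4, Se5 and O3. Here is the reaction as drawn, with those atoms labelled except for the hydrogen, which starts on C7: `C[Se@@:5](=[O:3])[CH2:4][CH2:7]c1ncco1>>C[Se:5][OH:3].c1coc([CH:7]=[CH2:4])n1`. As drawn, from left to right, this step is a selenoxide syn elimination.

What do you have at the start? The reactant `C[Se@@:5](=[O:3])[CH2:4][CH2:7]c1ncco1` is one molecule built on a selenium atom, Se5. Se5 carries three groups as drawn: a methyl group, a doubly bonded oxygen, O3, and a chain of two carbons. The drawing also fixes the configuration at Se5.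

Now the chain. C4 is the methylene carbon bonded to Se5, and C7 is the methylene carbon next to it. C7 bears H7, another hydrogen and an oxazole ring. That ring has five atoms, among them one oxygen and one nitrogen, and it is joined to C7 through the carbon that stands between those two.

Which bonds change? You can name five, and they are the five edges of the ring of reacting atoms. H7-O3 forms. H7-C7 breaks, and C4-Se5 breaks. C7-C4 rises to a double bond, and Se5-O3 drops to a single bond. The methyl group on Se5 and the oxazole ring are the same on both sides of the arrow.

What is new at the end? You now have two molecules. In `C[Se]O`, selenium bears its methyl group and a hydroxyl group. In `[CH2:4]=[CH:7]c1ncco1`, the oxazole ring bears a vinyl group, whose methylene end is C4.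

Counted from the reactant at its lowest located minimum; in this class one molecule passes through the saddle point; all at B3LYP-D3(BJ)/def2-SVP in the gas phase, the geometries and harmonic frequencies too. The energy that vibrations keep at absolute zero, the zero-point energy, differs between starting point and saddle point: that difference is added. 15.3 kcal/mol in electronic energy, 11.9 kcal/mol with zero-point energy: a correction of -3.4 kcal/mol. In the 69 reactions counted for this class the median correction is -3.6 kcal/mol, four in five from -3.9 kcal/mol to -3.3 kcal/mol. What to try on a further reaction of the class: take off 3.6 kcal/mol, allow a margin of 0.3 kcal/mol; at least four cases in five stayed inside that. Here: 15.3 kcal/mol less 3.6 kcal/mol leaves 11.7 kcal/mol, against 11.9 kcal/mol computed: 0.2 kcal/mol apart, inside the margin.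

How often such an estimate holds was counted on some computed cases of the class; for further cases it may hold less often.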